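`C=C/[CH:9]=[N+:5](\C)[CH2-:4].C/[CH:3]=[CH:7]\OC(F)(F)F`

We begin with what stays the same in both reactions. One partner is `C=C/[CH:9]=[N+:5](\C)[CH2-:4]`: a vinyl group on C9, a methyl group on N5, a formal plus on N5 and a formal minus on the methylene end C4. The other partner in each case is an alkene with carbons C3 and C7, and C3 carries a methyl group. The two reactions as drawn are `C=C/[CH:9]=[N+:5](\C)[CH2-:4].C/[CH:3]=[CH:7]\OC(F)(F)F>>C=C[C@@H:9]1[N:5](C)[CH2:4][C@@H:7](OC(F)(F)F)[C@H:3]1C` and `C=C/[CH:9]=[N+:5](\C)[CH2-:4].C/[CH:3]=[CH:7]\C(F)(F)F>>C=C[C@@H:9]1[N:5](C)[CH2:4][C@@H:7](C(F)(F)F)[C@H:3]1C`. In each, C9-C3 and C4-C7 form, C3-C7 drops to a single bond, C9-N5 drops to a single bond, and a ring of five atoms closes around N5. The reacting atoms form that ring at an exo transition state in both members.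

One thing differs, the group on C7. The trifluoromethoxy member holds it through oxygen, the trifluoromethyl member through carbon. That group stands directly on an atom that gains a bond. What does the change do to the barrier? Does C4-C7 answer to it differently from C9-C3? Where does charge settle on the alkene carbons?

For the energies, what follows is electronic energy at ωB97M-V/def2-TZVP on geometries from B3LYP-D3(BJ)/def2-SVP in the gas phase, with each barrier counted from the separated molecules, wherever nothing else is named. In the calculation, from the trifluoromethoxy member to the trifluoromethyl member the barrier in electronic energy above the separated molecules at ωB97M-V/def2-TZVP//B3LYP-D3(BJ)/def2-SVP in the gas phase goes down by 4.8 kcal/mol, from -0.1 kcal/mol to -4.9 kcal/mol. For comparison, the barrier in electronic energy above the separated molecules at B3LYP-D3(BJ)/def2-SVP in the gas phase for the trifluoromethyl member, -8.1 kcal/mol, is lower than that for the trifluoromethoxy member, -2.6 kcal/mol.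

Now we look inside each transition state. For what comes next, by bond order is meant the Wiberg bond order in the IAO basis, by charge the IAO charge, at B3LYP-D3(BJ)/def2-SVP. We take the bond at the changed carbon, C4-C7, and set C9-C3 beside it. In the optimised structures, C4-C7 and C9-C3 are about equally far along at the transition state of the trifluoromethyl member. How evenly do the bonds change in each member? Across the pair, the synchronicity at the transition state of the trifluoromethyl member, 0.96, is larger than that at the transition state of the trifluoromethoxy member, 0.87. As for the place on the path, the transition state is early in both members. On the dipole's side, the two members are about the same in the mean share of their change in bond order that the two forming bonds have made, the charge on C9 and the charge on C4, all at the transition state. And where does the step end? For the finished ring, the reaction energy in electronic energy between the separate, relaxed molecules of the two sides at ωB97M-V/def2-TZVP//B3LYP-D3(BJ)/def2-SVP in the gas phase for the trifluoromethoxy member, -71.1 kcal/mol, is higher than that for the trifluoromethyl member, -72.8 kcal/mol.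

Back to the carbon that carries the group. At C7, the charge on C7 at the transition state of the trifluoromethyl member, -0.25 e, is more negative than that at the transition state of the trifluoromethoxy member, -0.01 e. What about its neighbour in the alkene? At C3, the charge on C3 at the transition state of the trifluoromethyl member, -0.12 e, is more positive than that at the transition state of the trifluoromethoxy member, -0.16 e.

Does the charge on C3 go along with the barrier in this pair?

In this pair the lower barrier in electronic energy above the separated molecules at ωB97M-V/def2-TZVP//B3LYP-D3(BJ)/def2-SVP in the gas phase goes with the less negative charge on C3 at the transition state.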